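Let us start with what is drawn. The reactant is `C=CCOc1ccccc1C`, with labels `C[c:8]1[c:10]([O:9][CH2:13][CH:2]=[CH2:3])[cH:4][cH:11][cH:5][cH:12]1`. O9 sits on ring carbon C10 and carries the allyl chain through the methylene C13, which continues to C2 and the terminal carbon C3. Next to C10 in the ring stands C8, and C8 bears a methyl group. The product is `[CH2:13]=[CH:2][CH2:3][C@@:8]1(C)[CH:12]=[CH:5][CH:11]=[CH:4][C:10]1=[O:9]`. Two bonds decide the matter as drawn: C8-C3 forms, and O9-C13 breaks. Around them C10-O9 rises to a double bond, C13-C2 rises to a double bond, and C2-C3 drops to a single bond. C8 ends up with four carbon neighbours. The reacting atoms O9, C13, C2, C3, C8 and C10 make a ring of six atoms at the transition state, and its shape is a chair.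

What would one expect from the drawing alone? The forecaster reasoned that making a quaternary carbon at C8 and giving up the benzene ring's stabilization should both add to the cost. It thought that the new carbonyl group would repay only part of that cost. On the sequence, the forecaster argued that the carbon-oxygen bond should stretch before the new carbon-carbon bond develops, because the aryloxy fragment could carry itself as a stabilized unit. The forecaster pictured the saddle point midway between the two ends, so it expected a central transition state. The forecaster held that a single saddle point without an intermediate would carry the whole change.

Before we walk the path, two conventions: bond orders are Wiberg bond orders in the IAO basis, and barriers are counted from the minimum at the reactant end of the path; unless something else is named they are given in electronic energy, in the gas phase, at B3LYP-D3(BJ)/def2-SVP.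

We look at the two key bonds near the reactant end of the stretch, asking where C3 stands relative to C8 and how O9 still holds C13. The calculation gives this: 3% into the stretch of the path in which the bonds change, the electronic energy at B3LYP-D3(BJ)/def2-SVP in the gas phase stands at 13.4 kcal/mol above the minimum at the reactant end of the path; C8-C3 is 2.65 Å long (bond order 0.04), O9-C13 is 1.51 Å long (0.87).

Now we move on to the top. Where does it lie? In the calculation the transition state lies at 53% of the stretch of the path in which the bonds change. There, O9-C13 is further along than C8-C3 at the transition state. On the sequence over the whole path: the blind forecast that O9-C13 would change before C8-C3 along the path holds: along the path O9-C13 changes before C8-C3. On the place of the saddle point: the forecast that the transition state would be central holds: judged by how far the bond changes have come, the transition state is central.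

How high is the top? The calculation gives a barrier of 34.1 kcal/mol in electronic energy above the minimum at the reactant end of the path at B3LYP-D3(BJ)/def2-SVP in the gas phase. Beside it stands a barrier of 40.1 kcal/mol in electronic energy above the minimum at the reactant end of the path at ωB97M-V/def2-TZVP//B3LYP-D3(BJ)/def2-SVP in the gas phase. On the height: the blind forecast of 32.0 kcal/mol for the barrier in electronic energy above the minimum at the reactant end of the path at B3LYP-D3(BJ)/def2-SVP in the gas phase came out 2.1 kcal/mol too low.

Next we go to the product end of the stretch and look at the same two bonds again. The calculation shows that 97% into the stretch of the path in which the bonds change, the electronic energy at B3LYP-D3(BJ)/def2-SVP in the gas phase stands at 20.3 kcal/mol above the minimum at the reactant end of the path; C8-C3 is 1.67 Å long (bond order 0.84), O9-C13 is 2.55 Å long (0.04).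

What remains is the shape of the profile between those two ends: the blind forecast that the path would run in one stage holds: the path has a single stage.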